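`Br[C:6]([CH:8]=[CH2:5])=[CH2:7].Fc1ccc(C[CH:9]=[O:1])cc1`

Let us look first at what sits on the reacting atoms. On the diene a bromine stands on C6, right beside the methylene end C7, while C8 carries one hydrogen and is bonded to the other methylene end, C5. On the other molecule the aldehyde carbon C9 carries a methylene that links it to a para-fluorinated benzene ring, and O1 is its carbonyl oxygen. The whole step on the board is `Br[C:6]([CH:8]=[CH2:5])=[CH2:7].Fc1ccc(C[CH:9]=[O:1])cc1>>Fc1ccc(C[C@H:9]2[CH2:5][CH:8]=[C:6](Br)[CH2:7][O:1]2)cc1`. The step drawn here, read from left to right, is a hetero-Diels-Alder reaction of a diene with a heterodienophile. Two bonds form, C5-C9 and C7-O1, so a ring of six atoms closes. C8-C6 rises to a double bond, while C5-C8, C6-C7 and C9-O1 each drop to a single bond. The saddle point we follow is exo, and the reacting atoms form a ring of six atoms there.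

How high should that climb be? The forecaster reasoned that an aldehyde with no activating group and no Lewis acid would be a weak dienophile. The diene would also have to give up its conjugation, so the barrier should stand above that of an all-carbon cycloaddition. And the energy of the step? The forecaster argued that two pi bonds would be traded for two sigma bonds. It judged that the new carbon-oxygen sigma bond would be strong but that the lost carbonyl pi bond would be strong too, so the net gain should be smaller than in a carbon-only cycloaddition.

Here we fix the convention: unless the sentence names something else, read every energy as electronic energy at ωB97M-V/def2-TZVP on geometries from B3LYP-D3(BJ)/def2-SVP in the gas phase and every barrier as measured from the separated molecules. Read that way, the climb comes to a barrier of 25.8 kcal/mol at ωB97M-V/def2-TZVP//B3LYP-D3(BJ)/def2-SVP in the gas phase, in electronic energy, above the separated molecules. On that height, the blind forecast of 27.0 kcal/mol for the barrier in electronic energy above the separated molecules at ωB97M-V/def2-TZVP//B3LYP-D3(BJ)/def2-SVP in the gas phase lies 1.2 kcal/mol over the calculated value and counts as a hit.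

The two partners also meet in a complex, and that second starting point carries a barrier of 27.9 kcal/mol at ωB97M-V/def2-TZVP//B3LYP-D3(BJ)/def2-SVP in the gas phase, in electronic energy, above the complex of the two partners. We can put the same question to the method that built the geometries. Counted from the complex of the two partners the barrier in electronic energy at B3LYP-D3(BJ)/def2-SVP in the gas phase is 3.5 kcal/mol higher than counted from the separated molecules. One caution: in a basis of this size each partner borrows the other's basis functions once the two are close, which lowers the complex and the transition state by a few kcal/mol against the separated molecules (basis-set superposition). That is all we have on the starting point.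

Now the method: with the saddle point and the minima on both sides kept as optimised at B3LYP-D3(BJ)/def2-SVP, the barrier in electronic energy above the separated molecules in the gas phase comes to 19.5 kcal/mol at B3LYP-D3(BJ)/def2-SVP, 17.6 kcal/mol at PBE0-D3(BJ)/def2-SVP, 22.7 kcal/mol at ωB97X-D/def2-SVP, 26.7 kcal/mol at ωB97X-D/def2-TZVP and 25.8 kcal/mol at ωB97M-V/def2-TZVP. Taking the shifts in turn, in electronic energy in the gas phase, the change from B3LYP-D3(BJ)/def2-SVP to PBE0-D3(BJ)/def2-SVP//B3LYP-D3(BJ)/def2-SVP lowers the barrier, counted from the separated molecules, by 1.9 kcal/mol. Next, in electronic energy in the gas phase, the change from B3LYP-D3(BJ)/def2-SVP to ωB97X-D/def2-SVP//B3LYP-D3(BJ)/def2-SVP raises the barrier, counted from the separated molecules, by 3.2 kcal/mol. Last of the three, in electronic energy in the gas phase, the change from B3LYP-D3(BJ)/def2-SVP to ωB97X-D/def2-TZVP//B3LYP-D3(BJ)/def2-SVP raises the barrier, counted from the separated molecules, by 7.2 kcal/mol.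

We end on where the step leads. The path closes with a -27.3 kcal/mol reaction energy at ωB97M-V/def2-TZVP//B3LYP-D3(BJ)/def2-SVP in the gas phase, in electronic energy, between the minima at the two ends of the path. The geometry's own method gives a -26.1 kcal/mol reaction energy at B3LYP-D3(BJ)/def2-SVP in the gas phase, in electronic energy, between the minima at the two ends of the path. The two sides as free molecules give a -29.4 kcal/mol reaction energy at ωB97M-V/def2-TZVP//B3LYP-D3(BJ)/def2-SVP in the gas phase, in electronic energy, between the separate, relaxed molecules of the two sides. The blind forecast of -20.0 kcal/mol for the reaction energy in electronic energy between the separate, relaxed molecules of the two sides at ωB97M-V/def2-TZVP//B3LYP-D3(BJ)/def2-SVP in the gas phase lies 9.4 kcal/mol over the calculated value.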